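Let us begin with the first thought of a forecaster handed two structures and nothing else. Here they are: `CCC(=O)/[CH:1]=[CH:8]/[CH2:6][O:9][C:4](N(C)C)=[CH2:7]>>CCC(=O)[C@H:1]([CH2:7][C:4](N(C)C)=[O:9])[CH:8]=[CH2:6]`.

The step drawn here, read from left to right, is a Claisen-type [3,3]-sigmatropic rearrangement of an allyl vinyl or allyl aryl ether, sulfide or amine.

You can read a good deal off the drawing yourself. C4 carries the dimethylamino group, C7 is the methylene end of its double bond, and C1 carries the ketone group. C7-C1 forms and O9-C6 breaks. C4-O9 rises to a double bond, C7-C4 drops to a single bond, C6-C8 rises to a double bond, and C8-C1 drops to a single bond. One more thing concerns the saddle point we are discussing. Its reacting atoms form a ring of six atoms, lying roughly as in the boat form of cyclohexane and not as in its chair form. It is also s-cis, with the oxygen of the carbonyl group on C1 on the same side of its bond to C1 as the double bond C8-C1.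

So what would you make of that with no computer at hand? The forecaster thought that O9-C6 would stretch and cleave while C7-C1 would close, all in one concerted event. It reasoned that the dimethylamino group would push electron density into C4. It argued that this polarization would loosen the transition state and leave both distances long. The ketone group on C1 was thought to pull density from the double bond and hold back bond formation there.

How high would the climb be? The forecaster argued that the boat would lack the relief of a chair-like arrangement. It reasoned that the s-cis arrangement would add a further cost. It expected this path to lie clearly above the chair alternatives, and it expected a barrier beyond what an amino-accelerated rearrangement would otherwise demand.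

And what sort of transition state would this be? The forecaster reasoned that the breaking bond would be stretched past its equilibrium length and that the forming bond would still be open. It expected strongly exothermic amide formation, and it concluded that the transition state would be central.

Now open the calculation. Start with the new bond, C7-C1. The optimised structures have a C7-C1 distance of 1.54 Å at the product end of the path and a C7-C1 distance of 2.50 Å at the transition state. The forecast of 2.35 Å for C7-C1 proved 0.15 Å too short, which counts as a hit.

What about the bond that breaks? For O9-C6 you find an O9-C6 distance of 1.42 Å at the reactant end of the path and then an O9-C6 distance of 1.90 Å at the transition state. The forecast of 2.15 Å for O9-C6 proved 0.25 Å too long.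

How far have the bonds come at that point? For this you need bond orders and charges. The bond orders are of Wiberg's kind, in the IAO basis and the charges are IAO charges, at B3LYP-D3(BJ)/def2-SVP. The saddle point carries a C7-C1 bond order of 0.25 at the transition state and an O9-C6 bond order of 0.46. Around the ring you can add a C4-O9 bond order of 1.28 and a C6-C8 bond order of 1.35. The remaining pair of ring bonds stands at a C7-C4 bond order of 1.40 and a C8-C1 bond order of 1.51. C7-C1 has covered 25% of the way to its product bond order, and O9-C6 has covered 51% of the way to its product bond order. The two forming and breaking bonds have made 38% of their change in bond order on average. The blind forecast that the transition state would be central does not hold: this is an early transition state.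

Look at the sequence along the path. Along the path O9-C6 changes before C7-C1, and the calculation gives a synchronicity of 0.66 at the transition state. The path has a single stage.

What do the charges do at the bond that breaks? On the oxygen you find -0.36 e on O9 at the reactant end of the path, then -0.45 e on O9 at the transition state. On the carbon at the other end of that bond the pair is -0.04 e on C6 at the reactant end of the path, then -0.12 e on C6 at the transition state.

That leaves the energy. The setting, unless another is named: electronic energy, ωB97M-V/def2-TZVP//B3LYP-D3(BJ)/def2-SVP, the gas phase, with a barrier measured from the reactant at its lowest located minimum. Across the whole step the calculation gives a -35.1 kcal/mol reaction energy between the reactant and the product, each at its lowest located minimum, in electronic energy at ωB97M-V/def2-TZVP//B3LYP-D3(BJ)/def2-SVP in the gas phase. The climb to the saddle point comes out as a 25.9 kcal/mol barrier above the reactant at its lowest located minimum, in electronic energy at ωB97M-V/def2-TZVP//B3LYP-D3(BJ)/def2-SVP in the gas phase. The blind forecast of 30.0 kcal/mol for the barrier in electronic energy above the reactant at its lowest located minimum at ωB97M-V/def2-TZVP//B3LYP-D3(BJ)/def2-SVP in the gas phase proved 4.1 kcal/mol too high.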